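Which bonds change in `CC[C:3]#[N+:4][N-:7]C.C/[CH:1]=[N:6]/C>>CC[C:3]1=[N:4][N:7](C)[C@@H:1](C)[N:6]1C`, and how high is the barrier of this step?

An ethyl group sits on C3 and a methyl group on N7, and N4 between them carries no substituent. The nitrile imine `CC[C:3]#[N+:4][N-:7]C` is a chain of three atoms, C3, N4 and N7, with a triple bond joining C3 to N4, a single bond joining N4 to N7, a positive formal charge on N4 and a negative one on N7. In the imine `C/[CH:1]=[N:6]/C`, C1 carries a methyl group and a hydrogen, N6 carries a methyl group, and a double bond joins C1 to N6.

The chain has two open ends, C3 and N7, and the imine offers its two double-bonded atoms. The labels pair them crosswise: C3 meets N6, and N7 meets C1. C3 has two neighbours, the ethyl carbon and N4, and takes N6 as a third. N7 has two neighbours and takes C1 as a third. C1 goes from three neighbours to four and becomes a stereocentre, drawn with one defined configuration. So two bonds form, C3-N6 and N7-C1, and no bond breaks: every atom of both partners ends up in `CC[C:3]1=[N:4][N:7](C)[C@@H:1](C)[N:6]1C`. That product holds a ring of five atoms, with C3 double-bonded to N4 and both formal charges gone. At the saddle point the reacting atoms form a ring of five atoms.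

No structure was relaxed in a solvent: each number there rests on single points at the gas-phase geometries and is set against the gas phase; energies are electronic, at B3LYP-D3(BJ)/def2-SVP, the barrier counted from the complex of the two partners; 0.5 kcal/mol or less counts as about the same.

For this ring closure the calculation finds a barrier of 8.7 kcal/mol in the gas phase.

For acetonitrile, the conductor-like model raises the barrier by 1.1 kcal/mol; SMD raises it by 1.0 kcal/mol.

For toluene, the conductor-like model raises the barrier by 0.6 kcal/mol; SMD raises it by 0.6 kcal/mol.

In the conductor-like model the barrier comes out about the same in acetonitrile and in toluene: 0.5 kcal/mol apart.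

Charges are IAO charges.

The labelled atoms are C3, N4 and N7 of the nitrile imine and C1 and N6 of the imine; at them C3-N6 and N7-C1 form, C3-N4 drops from a triple to a double bond, N6-C1 drops to a single bond, and N4-N7 is drawn single on both sides.

At the transition state the labelled atoms bear 0.13 e less charge, signs aside, than at the reactant end of the path.

In every 100 steps computed alike whose labelled atoms bear over 0.10 e less charge, signs aside, at the transition state, acetonitrile in the conductor-like model lowers the barrier in 31, raises it in 34 and leaves it about the same in 35: this step belongs to the 34 with the higher barrier; in SMD acetonitrile raises this step's barrier.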